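`F[B-:4](F)([CH2:1][CH:3]=[CH2:7])[N+:2](CC1CCC1)=[CH2:9]`

C7-C9 has to be made and C1-B4 has to be broken in `F[B-:4](F)([CH2:1][CH:3]=[CH2:7])[N+:2](CC1CCC1)=[CH2:9]>>F[B:4](F)[N:2](CC1CCC1)[CH2:9][CH2:7][CH:3]=[CH2:1]`. The step drawn here, read from left to right, is a transfer of the allyl group from boron to the imine carbon within the adduct of an allylborane with an imine, over a ring of six, giving an aminoborane. In the reactant `[CH2:7]=[CH:3][CH2:1][B-:4](F)(F)[N+:2](=[CH2:9])CC1CCC1`, boron B4 carries two fluorines, the nitrogen N2 and the allyl group, and it bears the formal negative charge. The allyl group is tied to boron through its methylene carbon C1. C1 is joined to C3, and C3 is double-bonded to the terminal methylene carbon C7. Nitrogen N2 bears the formal positive charge. Besides B4, it holds a cyclobutylmethyl group, whose ring has four carbons, and a double bond to the methylene carbon C9, the imine carbon. In the step, C7-C9 forms and C1-B4 breaks. N2-C9 drops to a single bond, C7-C3 drops to a single bond, and C3-C1 rises to a double bond. At the saddle point, the reacting atoms form a ring of six atoms in a boat shape. The product is `[CH2:1]=[CH:3][CH2:7][CH2:9][N:2](CC1CCC1)[B:4](F)F`: N2 now carries a butenyl chain that ends in the methylene carbon C1, B4 bears only its two fluorines and N2, and neither atom has a formal charge. Barriers from the reactant at its lowest located minimum, in electronic energy, in the gas phase, on geometries optimised at B3LYP-D3(BJ)/def2-SVP. Between B3LYP-D3(BJ)/def2-SVP and ωB97M-V/def2-TZVP this step's barrier moves by +4.6 kcal/mol: from 11.8 kcal/mol to 16.4 kcal/mol. Computed alike, 192 steps of its class show a median move of +3.8 kcal/mol; eight of ten moves range from +2.8 kcal/mol to +4.7 kcal/mol: this step lies inside that span. The class's median added to the barrier at B3LYP-D3(BJ)/def2-SVP estimates the barrier at ωB97M-V/def2-TZVP for a next step computed alike, 1.0 kcal/mol being the allowance: the sum lay that near in eight of ten or more of the steps counted. By themselves this step's two barriers differ by 4.6 kcal/mol; the median puts the sum at 15.6 kcal/mol, a distance of 0.8 kcal/mol: within the allowance. This step is itself among the 192 steps counted.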